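The forecaster could see the structures and the bonds that change. It could see no number of the calculation. I begin where it began, with the step as drawn: `[CH2:5]=[N+:3]=[N-:4].Clc1ccc(C[C:6]#[CH:7])cc1>>Clc1ccc(C[C:6]2=[CH:7][CH2:5][N:3]=[N:4]2)cc1`. As drawn, from left to right, this step is a 1,3-dipolar cycloaddition of a diazo compound to an alkyne. Partner A is `[CH2:5]=[N+:3]=[N-:4]`, which bears N3, N4 and C5, and partner B is `[CH:7]#[C:6]Cc1ccc(Cl)cc1`, which bears C6 and C7.

I read the atoms off one by one. C5 is the methylene end of partner A. N3 is the central nitrogen. N4 is the terminal nitrogen. C7 is the terminal alkyne carbon, the one that carries a hydrogen. C6 is the inner alkyne carbon. It bears a methylene linked to the chlorophenyl ring, and I call that whole group the benzyl group. Two bonds form: C5-C7 and N4-C6. The product holds a ring of five atoms. It runs C5, N3, N4, C6, C7. C5-N3 drops to a single bond. C7-C6 drops to a double bond.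

Now the forecast. The forecaster reasoned that C5 would carry the largest coefficient of the occupied frontier orbital. It expected the unsubstituted end C7 to carry the larger coefficient of the empty orbital. The forecaster concluded that this match should pull C5-C7 ahead of N4-C6. It expected C5-C7 to be the shorter of the two forming bonds at the transition state. It guessed one distance for each bond.

The barrier came next. The forecaster thought the benzyl group would be only weakly donating. It reasoned that the methylene would insulate the chlorophenyl ring from the alkyne. It concluded that neither should activate the alkyne strongly. It expected the loss of translational and rotational entropy to add a free-energy penalty to the electronic barrier. It guessed one value for that free-energy barrier.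

Then the position of the saddle point. The forecaster judged the step to be strongly exothermic. It concluded that the transition state should be early. Both forming bonds should stay well beyond their final lengths there.

I leave the forecast and turn to the calculation. The path has a single stage. I go to the saddle point and take the carbon-carbon bond first. The optimised structure has C5-C7 measuring 2.22 Å at the transition state. The forecast of 2.25 Å for C5-C7 came out 0.03 Å too long, which counts as a hit. Now the bond at the nitrogen end. Here the structure shows N4-C6 measuring 2.38 Å. The forecast of 2.45 Å for N4-C6 came out 0.07 Å too long, which counts as a hit. For scale, the ring of the product has C5-C7 measuring 1.49 Å at the product end of the path and N4-C6 measuring 1.44 Å.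

Next I ask how high the pass is. The level is ωB97M-V/def2-TZVP//B3LYP-D3(BJ)/def2-SVP in the gas phase, the energies are given in free energy (harmonic, 1 atm) and a barrier is counted from the separated molecules, unless something else is named. I split the electronic climb into distortion and interaction. The 16.4 kcal/mol of electronic energy to distort partner A, the 8.6 kcal/mol of electronic energy to distort partner B and the electronic interaction energy of -11.8 kcal/mol between them add up to the barrier of 13.2 kcal/mol in electronic energy above the separated molecules at B3LYP-D3(BJ)/def2-SVP in the gas phase. I still need the free energy. The calculation lands on a barrier of 28.5 kcal/mol at ωB97M-V/def2-TZVP//B3LYP-D3(BJ)/def2-SVP in the gas phase, in free energy (harmonic, 1 atm), above the separated molecules. The blind forecast of 24.0 kcal/mol for the barrier in free energy (harmonic, 1 atm) above the separated molecules at ωB97M-V/def2-TZVP//B3LYP-D3(BJ)/def2-SVP in the gas phase came out 4.5 kcal/mol too low. I set down the other end of the profile too. The step as a whole comes with a -41.5 kcal/mol reaction energy at ωB97M-V/def2-TZVP//B3LYP-D3(BJ)/def2-SVP in the gas phase, in free energy (harmonic, 1 atm), between the separate, relaxed molecules of the two sides.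

One convention before the final question: by bond order is meant the Wiberg bond order in the IAO basis, by charge the IAO charge, at B3LYP-D3(BJ)/def2-SVP. How far have the bonds come at the saddle point? The forming bonds show C5-C7 with a bond order of 0.32 at the transition state and N4-C6 with a bond order of 0.23. Among the bonds of the partners I find C5-N3 with a bond order of 1.33, C7-C6 with a bond order of 2.57 and N3-N4 with a bond order of 2.30. Charge has moved as well. Partner A has given up 0.09 e of charge at the transition state, and partner B has taken up 0.09 e of charge at the transition state. Now I put the forming bonds on the scale from reactant to product. C5-C7 has made 31% of its change in bond order at the transition state, and N4-C6 has made 21% of its change in bond order. The two forming bonds have made 26% of their change in bond order on average, with a synchronicity of 0.82 at the transition state. The blind forecast that the transition state would be early holds: the saddle point is early.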